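`Fc1ccc([N:1]=[N+:6]=[N-:7])cc1.N#C[C:9]#[C:8]C#N>>N#C[c:9]1[n:1](-c2ccc(F)cc2)[n:6][n:7][c:8]1C#N`

`CC[N:1]=[N+:6]=[N-:7].N#C[C:9]#[C:8]C#N>>CC[n:1]1[n:6][n:7][c:8](C#N)[c:9]1C#N`

Each of the two reactions drawn here, read from left to right, is a 1,3-dipolar cycloaddition of an azide to an alkyne.

The single change between the two structures lies in the azide: the 4-fluorophenyl member has a benzene ring, bonded through one ring carbon and bearing fluorine on the ring carbon opposite that one, and the ethyl member has an ethyl group, bonded through its methylene carbon. Each azide is a chain of three nitrogen atoms, N1, N6 and N7, with a formal positive charge on the central N6 and a formal negative charge on the terminal N7. The alkyne is the same molecule in both members: a triple bond joins C8 and C9, and each of these two carbons carries a cyano group. In both reactions two bonds form, N1-C9 and N7-C8, and no bond is drawn as breaking. The changed group is attached to N1, so it stands directly on an atom that gains a bond. Each product is a triazole, a five-membered ring of N1, N6, N7, C8 and C9, in which N6 lies between N1 and N7, and C8 and C9 are bonded to each other. Both ring carbons still carry their cyano groups. The ring of the 4-fluorophenyl member's product has the fluorinated benzene ring on N1, and that of the ethyl member's product has the ethyl group on N1.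

For either member a barrier is the height above the separated molecules; at 1.0 kcal/mol or less a gap counts as too close to call; both levels use one set of geometries, optimised at B3LYP-D3(BJ)/def2-SVP; the barriers are given in electronic energy, in the gas phase.

At B3LYP-D3(BJ)/def2-SVP one finds a barrier of 12.3 kcal/mol for the 4-fluorophenyl member and of 9.6 kcal/mol for the ethyl member; the gap is 2.7 kcal/mol, and the lower barrier is the ethyl member's.

For the 4-fluorophenyl member the barrier at B3LYP-D3(BJ)/def2-TZVP is 14.9 kcal/mol, for the ethyl member it is 12.7 kcal/mol: the ethyl member has the lower barrier, by 2.2 kcal/mol.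

From B3LYP-D3(BJ)/def2-SVP to B3LYP-D3(BJ)/def2-TZVP the 4-fluorophenyl member's barrier moves by +2.6 kcal/mol and the ethyl member's by +3.1 kcal/mol; the gap, the ethyl member's barrier less the 4-fluorophenyl member's, goes from -2.7 kcal/mol to -2.2 kcal/mol: a move of 0.5 kcal/mol.

Taking the counted pairs of the class together, 697 pairs of 504 reactions, a barrier's move has a median size of 3.9 kcal/mol, a gap's move one of 0.3 kcal/mol, and eight of ten gaps move by no more than 0.7 kcal/mol; the order that is called at B3LYP-D3(BJ)/def2-SVP, in 370 pairs, stands at B3LYP-D3(BJ)/def2-TZVP in 296, is turned round in 1 and is too close to call in 73; this pair is among those counted.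

With a further pair of the class in view, take the gap at B3LYP-D3(BJ)/def2-SVP as the estimate of the gap at B3LYP-D3(BJ)/def2-TZVP, usually to within 0.7 kcal/mol; the barriers themselves move at least twice as far: 3.9 kcal/mol in the median against 0.3 kcal/mol; these numbers are on the change of level alone, not on how true either level is.

This pair's own move of the gap, 0.5 kcal/mol, lies within the 0.7 kcal/mol that covers eight cases of ten; the order of the two holds, with the ethyl member the lower at B3LYP-D3(BJ)/def2-SVP as at B3LYP-D3(BJ)/def2-TZVP.

How often such an estimate holds was counted on some computed cases of the class; for further cases it may hold less often.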